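In `C[C:7](C)=[CH:3]O` the alkene carbon C7 carries two methyl groups, and its neighbour C3 carries one hydrogen and a hydroxyl group. In `N=[C:5]=[O:8]` the central carbon C5 is doubly bonded to O8 on one side and to an imine nitrogen, which bears a hydrogen, on the other. The product `[H]/N=[C:5]1/[O:8][C:7](C)(C)[C@@H:3]1O` contains a ring of four atoms in which C5 is joined to C3 and O8 is joined to C7. Two bonds form: C3-C5 is a new bond between the hydroxyl-bearing carbon and the central carbon of the cumulene, and C7-O8 is a new bond between the dimethyl-substituted carbon and the oxygen. C7-C3 drops to a single bond, and C5-O8 drops to a single bond, while the carbon-nitrogen double bond stays outside the ring as an exocyclic imine. All of this is written as one step, and at the saddle point the reacting atoms C3, C5, O8 and C7 form a ring of four atoms.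

How high is the barrier of such a ring closure, and how does the number depend on the level at which it is evaluated? A convention comes before any energy: the level is B3LYP-D3(BJ)/def2-SVP in the gas phase and the energies are given in electronic energy, unless something else is named; a barrier is counted from the separated molecules. The saddle point and the minima on both sides were optimised at this level; every other level enters as a single point on those structures. For the geometry's own level the calculation finds a 42.9 kcal/mol barrier in electronic energy above the separated molecules at B3LYP-D3(BJ)/def2-SVP in the gas phase.

What does the same functional give with the dispersion correction left out and the basis set kept? The result is a 48.5 kcal/mol barrier in electronic energy above the separated molecules at B3LYP/def2-SVP//B3LYP-D3(BJ)/def2-SVP in the gas phase. Stated as a difference, at B3LYP-D3(BJ)/def2-SVP, in electronic energy, the D3(BJ) dispersion term lowers the barrier, counted from the separated molecules, by 5.6 kcal/mol.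

Next come the two levels with the triple-zeta basis set. With the Minnesota functional the computed value is a 48.8 kcal/mol barrier in electronic energy above the separated molecules at M06-2X/def2-TZVP//B3LYP-D3(BJ)/def2-SVP in the gas phase. As for the shift, set against B3LYP-D3(BJ)/def2-SVP, M06-2X/def2-TZVP//B3LYP-D3(BJ)/def2-SVP raises the barrier, counted from the separated molecules, by 5.9 kcal/mol, both in electronic energy in the gas phase.

What does the range-separated level give for the same saddle point? Here the step has a 46.2 kcal/mol barrier in electronic energy above the separated molecules at ωB97M-V/def2-TZVP//B3LYP-D3(BJ)/def2-SVP in the gas phase. In terms of the shift, set against B3LYP-D3(BJ)/def2-SVP, ωB97M-V/def2-TZVP//B3LYP-D3(BJ)/def2-SVP raises the barrier, counted from the separated molecules, by 3.3 kcal/mol, both in electronic energy in the gas phase.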